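As drawn, the alkene `C/[CH:5]=[CH:8]\CO` carries a methyl group on C5 and a hydroxymethyl group on C8, the two on the same side of the double bond. The oxidant `C[C:7](=[O:2])[O:1][OH:4]` has an acetyl carbon C7 bearing the carbonyl oxygen O2 and the oxygen O1, which is joined to the terminal oxygen O4 with its hydrogen H4. To reach `C[C@@H:5]1[O:4][C@@H:8]1CO` and `C[C:7](=[O:1])[OH:2]`, C5-O4 and C8-O4 form, O4-O1 breaks, and H4 leaves O4 as O4-H4 breaks and H4-O2 forms. The three-membered ring of the product keeps both substituents on one side.

The forecaster pictured a single step without a charged intermediate, in which the departing fragment would already be a neutral acid at the saddle point. It reasoned that the alkyl substitution should help the transfer of oxygen, and that the pendant hydroxyl group might stabilise the saddle point a little. The forecaster judged the oxidant to be fairly reactive, with a methyl group that would neither help nor hinder. For the reaction energy, the forecaster argued that a weak peroxide bond would be traded for two strong carbon-oxygen bonds, and that the lost pi bond and the small ring should offset part of the gain.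

A convention comes ahead of the energies: energies are given in electronic energy at ωB97M-V/def2-TZVP//B3LYP-D3(BJ)/def2-SVP in the gas phase, unless something else is named, and a barrier is counted from the separated molecules. For this saddle point the calculation gives an 18.8 kcal/mol barrier in electronic energy above the separated molecules at ωB97M-V/def2-TZVP//B3LYP-D3(BJ)/def2-SVP in the gas phase. The blind forecast of 14.0 kcal/mol for the barrier in electronic energy above the separated molecules at ωB97M-V/def2-TZVP//B3LYP-D3(BJ)/def2-SVP in the gas phase came out 4.8 kcal/mol too low. On the energy balance of the two sides: the blind forecast of -52.0 kcal/mol for the reaction energy in electronic energy between the separate, relaxed molecules of the two sides at ωB97M-V/def2-TZVP//B3LYP-D3(BJ)/def2-SVP in the gas phase came out 2.5 kcal/mol too high.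

The starting point of the count is itself a matter of choice. With the other starting point the climb comes out as a 25.4 kcal/mol barrier in electronic energy above the complex of the two partners at ωB97M-V/def2-TZVP//B3LYP-D3(BJ)/def2-SVP in the gas phase. At the level of the geometry itself, counted from the complex of the two partners the barrier in electronic energy at B3LYP-D3(BJ)/def2-SVP in the gas phase is 10.4 kcal/mol higher than counted from the separated molecules. The depth of the complex is no sharp number here: in a double-zeta basis close partners borrow each other's basis functions, and that lowers both the complex and the transition state by a few kcal/mol against the separated molecules.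

What remains is the choice of functional and basis on fixed geometries: with the saddle point and the minima on both sides kept as optimised at B3LYP-D3(BJ)/def2-SVP, the barrier in electronic energy above the separated molecules in the gas phase comes to 6.3 kcal/mol at B3LYP-D3(BJ)/def2-SVP, 9.3 kcal/mol at B3LYP/6-31G(d), 19.8 kcal/mol at M06-2X/6-31G(d), 12.4 kcal/mol at PBE0-D3(BJ)/def2-TZVP and 18.8 kcal/mol at ωB97M-V/def2-TZVP. Referred to the geometry's own level, going from B3LYP-D3(BJ)/def2-SVP to B3LYP/6-31G(d)//B3LYP-D3(BJ)/def2-SVP, in electronic energy in the gas phase, raises the barrier, counted from the separated molecules, by 3.0 kcal/mol. With another functional and a triple-zeta basis, going from B3LYP-D3(BJ)/def2-SVP to PBE0-D3(BJ)/def2-TZVP//B3LYP-D3(BJ)/def2-SVP, in electronic energy in the gas phase, raises the barrier, counted from the separated molecules, by 6.1 kcal/mol. Finally, going from B3LYP-D3(BJ)/def2-SVP to M06-2X/6-31G(d)//B3LYP-D3(BJ)/def2-SVP, in electronic energy in the gas phase, raises the barrier, counted from the separated molecules, by 13.5 kcal/mol.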